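Notes to self on a blind forecast and how it compared with the calculation. What the forecaster could see: the drawn structures of both sides, the list of bonds that change, the level and the medium. What it could not see: any number of the calculation, be it an energy, a length or a bond order.

The structures come before anything else. The reaction is `C[C:2](=[C:5](N)N)[CH2:1]C.[CH2:3]=[CH2:7]>>C/[C:2]([C:5](N)(N)[CH2:7][CH3:3])=[CH:1]/C`. One reactant is `C[CH2:1][C:2](C)=[C:5](N)N`, the other is `[CH2:3]=[CH2:7]`, and the product side is one molecule, `C/[CH:1]=[C:2](/C)[C:5](N)(N)[CH2:7][CH3:3]`. In the reactant with the two amino groups, C5 carries both of them and is doubly bonded to C2. C2 carries a methyl group and is singly bonded to C1. C1 carries a methyl group and the hydrogen H1. Between the two drawings, C3-H1 forms, C5-C7 forms and C1-H1 breaks. C2-C1 rises to a double bond, C5-C2 drops to a single bond, and C7-C3 drops to a single bond. The six reacting atoms C1, C2, C5, C7, C3 and H1 make a ring of six at the transition state.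

Now the forecast. The forecaster reasoned that the two amino groups would push electron density mainly onto C2 and not onto C5, where the new carbon-carbon bond has to be made. It reasoned that the two-carbon partner has no acceptor group, so that no helpful match between the partners should bring the barrier down. The forecaster argued that C5 would give up the conjugation of both nitrogen lone pairs with the double bond once it is saturated. It thought that the new double bond would carry fewer substituents than the old one, so the step should release less energy than a typical case of its kind. The forecaster concluded that the barrier should lie somewhat above that of the simplest reaction of this type. Because the step was expected not to be strongly downhill, the forecaster pictured a transition state in the middle between the two sides. The hydrogen was expected to sit between its two carbons with both distances stretched, somewhat closer to C3 than to C1.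

Next, what the calculation gives, geometry before energy. At the saddle point the three forming and breaking bonds show 1.31 Å for C3-H1 and 2.37 Å for C5-C7 and 1.48 Å for C1-H1 at the transition state. For anything beyond lengths I need a convention: by bond order is meant the Wiberg bond order in the IAO basis, by charge the IAO charge, at B3LYP-D3(BJ)/def2-SVP on the data set's geometries. For the hydrogen transfer the calculation gives a bond order of 0.55 for C3-H1 at the transition state and a bond order of 0.36 for C1-H1. On the two sides of the hydrogen: C1-H1 and C3-H1 are about equally far along at the transition state. On the carbon-carbon bond against the bond that takes up the hydrogen: the bond order of C5-C7 at the transition state, 0.32, is smaller than that of C3-H1, 0.55. As shares of change: C1-H1 stands at 62% of its change in bond order at the transition state, and C5-C7 stands at 33% of its change in bond order. As a mean: on average the three forming and breaking bonds stand at 51% of their change in bond order. The calculation also gives a synchronicity of 0.82 at the transition state.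

Then the energies, with the convention up front: unless something else is named, an energy here is an electronic energy at B3LYP-D3/TZVP in the gas phase, and a barrier is counted from the separate reactants, each as the data set optimised it on its own. The energies are the RGD1 data set's own, at B3LYP-D3/TZVP; the set assigned the saddle point to this reaction with a trained classifier and reports no path followed from it at a DFT level; bond orders and charges are ours, at B3LYP-D3(BJ)/def2-SVP on the data set's geometries. The calculation gives a 36.3 kcal/mol barrier in electronic energy at B3LYP-D3/TZVP in the gas phase (above the separate reactants, each as the data set optimised it on its own). Between the two sides it gives a reaction energy in electronic energy at B3LYP-D3/TZVP in the gas phase (between the molecules of the two sides, each as the data set optimised it on its own) that comes to -15.0 kcal/mol. For the way back it gives a reverse barrier of 51.3 kcal/mol in electronic energy at B3LYP-D3/TZVP in the gas phase (above the product as the data set optimised it on its own).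

Last, the verdicts, item by item. On the barrier: the blind forecast of 37.0 kcal/mol for the barrier in electronic energy at B3LYP-D3/TZVP in the gas phase (above the separate reactants, each as the data set optimised it on its own) was 0.7 kcal/mol too high, which counts as a hit. On the position of the transition state: the blind forecast that the transition state would be central holds: the transition state is central. On the bond that takes up the hydrogen: the blind forecast of 1.35 Å for C3-H1 at the transition state was 0.04 Å too long, which counts as a hit. On the bond that gives up the hydrogen: the forecast of 1.42 Å for C1-H1 was 0.06 Å too short, which counts as a hit.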